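`COC(=O)C[C@@:5]1(C(F)(F)F)[CH2:3][C:7](=O)[O:1]1`

Bonds that change: C3-C7, C5-O1, C3-C5 and O1-C7, all four of them in the ring of `COC(=O)C[C@@:5]1(C(F)(F)F)[CH2:3][C:7](=O)[O:1]1>>COC(=O)C[C:5](C(F)(F)F)=[CH2:3].O=[C:7]=[O:1]`. The step drawn here, read from left to right, is a loss of carbon dioxide from a beta-lactone ([2+2] cycloreversion to an alkene).

Start with the one reactant, `COC(=O)C[C@@:5]1(C(F)(F)F)[CH2:3][C:7](=O)[O:1]1`. Its ring has four atoms, in the order C5, C3, C7, O1, and O1 is bonded to both C5 and C7. C3 lies between C5 and C7 and is a ring methylene with two hydrogens. C7 is the carbonyl carbon of the lactone: it has a double bond to an oxygen outside the ring and a single bond to O1. C5 bears no hydrogen. Its four neighbours are O1, C3, a trifluoromethyl group and a methylene that leads on to a methyl ester group. Those four neighbours are all different, and C5 is a stereocentre, drawn with one configuration. The ester carbonyl is a second carbonyl in the molecule, outside the ring. So C5 and C7 each carry oxygen, and C3 carries none.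

Now the changes. C3-C7 breaks, and C5-O1 breaks: these are opposite sides of the ring, and the one molecule comes apart into two. C3-C5 rises to a double bond. O1-C7 rises to a double bond as well. Nothing changes in the trifluoromethyl group, the side-chain methylene or the methyl ester group, and C3 keeps both its hydrogens.

The seven carbons of the reactant divide into six and one. The larger fragment is `[CH2:3]=[C:5](CC(=O)OC)C(F)(F)F`, an alkene with a methylene end at C3; C5 now bears the trifluoromethyl group and the ester side chain and has stopped being a stereocentre. The smaller fragment is `O=[C:7]=[O:1]`, with C7 now doubly bonded to each of its two oxygens.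

In this class one molecule passes through the saddle point; level, geometries and harmonic frequencies: B3LYP-D3(BJ)/def2-SVP; an ideal gas, 298.15 K, 1 atm; barriers count from the reactant at its lowest located minimum. From electronic to Gibbs free energy a barrier adds three changes: zero-point energy, thermal enthalpy, and entropy times minus the temperature. 41.3 kcal/mol in electronic energy, 38.3 kcal/mol in free energy: a correction of -3.0 kcal/mol. One molecule keeps its translation and nearly all its rotation: the entropy term alone comes to -0.8 kcal/mol. 170 reactions counted for the class: a median correction of -2.9 kcal/mol, four in five between -3.4 kcal/mol and -2.3 kcal/mol; here it lies inside that range. What to try on a further reaction of the class: take off 2.9 kcal/mol, allow a margin of 0.6 kcal/mol; at least four cases in five stayed inside that. Here: 38.4 kcal/mol with the median correction, 38.3 kcal/mol by the calculation: 0.1 kcal/mol apart, inside the margin.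

How often such an estimate holds was counted on some computed cases of the class; for further cases it may hold less often.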